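`c1csc([C:3]#[CH:6])c1.C1CO[BH:1]O1`

Let us start with what the drawing gives us. On the left of the board stands a thiophene ring with an alkyne on the carbon next to sulfur. C3 is the alkyne carbon bonded to that ring, and C6 is the terminal alkyne carbon, which carries one hydrogen of its own. The second partner is a five-membered ring of one boron, two oxygens and two carbons. Its boron, B1, sits between the two oxygens and carries H1. The other two ring atoms are carbons, each with two hydrogens.

Here is the step as drawn: `c1csc([C:3]#[CH:6])c1.C1CO[BH:1]O1>>c1csc(/[CH:3]=[CH:6]/[B:1]2OCCO2)c1`

As drawn, from left to right, this step is a hydroboration of an alkyne by a free monomeric borane, boron and hydrogen adding to one side over four centres.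

On the right, C3 carries the thiophene ring and the former H1, while C6 carries B1 and its own hydrogen. Two bonds form and one breaks: C6-B1 forms, C3-H1 forms, and B1-H1 breaks. C3 and C6 are joined by a triple bond on the left and by a double bond on the right.

We fix our conventions for the walk along the path. Energies are given in electronic energy at B3LYP-D3(BJ)/def2-SVP in the gas phase and a barrier is counted from the complex of the two partners, unless something else is named. By bond order is meant the Wiberg bond order in the IAO basis, by charge the IAO charge.

Now we go forward from the reactant end, with our eyes on C6 and B1, and on H1 with its two partners, B1 and C3. In the calculation, the point at 26% of the stretch of the path in which the bonds change has an electronic energy at B3LYP-D3(BJ)/def2-SVP in the gas phase of 33.6 kcal/mol above the complex of the two partners, with 1.89 Å for C6-B1 (bond order 0.39), 2.14 Å for C3-H1 (0.01), 1.22 Å for B1-H1 (0.89).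

With B1, C3, C6 and H1 in view, where does the transition state lie? 40% of the stretch of the path in which the bonds change lies before the transition state.

How high is the transition state that carries H1 from B1 to C3? The calculation gives it a 42.1 kcal/mol barrier above the complex of the two partners, in electronic energy at B3LYP-D3(BJ)/def2-SVP in the gas phase. Right beside it stands a 42.1 kcal/mol barrier above the complex of the two partners, in electronic energy at ωB97M-V/def2-TZVP//B3LYP-D3(BJ)/def2-SVP in the gas phase.

How much of the change in C6-B1, C3-H1 and B1-H1 has happened at the transition state? The three forming and breaking bonds have made 36% of their change in bond order at the transition state, on average: by that measure (under 40% early, over 60% late) it is early; where it lies on the way, in per cent of the stretch, is another measure. Along the path the bonds change in one stage.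

We come back to H1 and its two partners, B1 and C3, and to C6. Along the computed path, the point at 50% of the stretch of the path in which the bonds change has an electronic energy at B3LYP-D3(BJ)/def2-SVP in the gas phase of 34.2 kcal/mol above the complex of the two partners, with 1.62 Å for C6-B1 (bond order 0.78), 1.39 Å for C3-H1 (0.48), 1.40 Å for B1-H1 (0.38).

As computed, at 50% of that stretch the path is not yet at its end: the energy there lies 80.8 kcal/mol above the minimum at the product end of the path. The step comes out with a reaction energy of -46.6 kcal/mol between the minima at the two ends of the path, in electronic energy at B3LYP-D3(BJ)/def2-SVP in the gas phase.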